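Take the reaction as drawn: `CO[C:6]1=[C:9](C2OCCO2)[CH2:7][S:3](=O)(=O)[CH2:8]1>>CO[C:6]([C:9](C1OCCO1)=[CH2:7])=[CH2:8].O=[S:3]=O`. The forecaster thought that the five-membered ring would give up its sulfur and both oxygens as one fragment. As drawn, from left to right, this step is a cheletropic loss of sulfur dioxide from a 3-sulfolene to a diene.

Read the drawing with me. S3 carries two oxygens and is bonded to the methylene carbons C7 and C8. C6 bears the methoxy group, C9 bears the acetal group, and those two carbons share the double bond of the ring. On the right, C7-C9 rises to a double bond, C6-C8 rises to a double bond, and C9-C6 drops to a single bond.

What would all this cost? The forecaster pictured C7-S3 and C8-S3 breaking in one event. It reasoned that the barrier would be paid mainly by stretching those two bonds, and it expected only partial repayment from the delocalization growing over the four carbons. The methoxy group on C6 should donate into the developing diene and should trim the barrier modestly. The acetal group on C9 was thought to be mostly a spectator.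

Which of the two bonds should stretch further? The forecaster reasoned that two inequivalent bonds should differ mildly. It expected C7-S3 to be somewhat longer than C8-S3 at the transition state. It reasoned that the acetal group on C9 should favour the loosening of C7-S3. It thought that C8-S3 beside the methoxy-bearing carbon would hold on slightly more tightly.

And the look of the transition state? The forecaster judged that both bonds would be stretched with the sulfur still within bonding reach and the diene only partly formed, and it concluded that the transition state would be central.

Now to the calculation, and how high the climb is. The level is ωB97M-V/def2-TZVP//B3LYP-D3(BJ)/def2-SVP in the gas phase and the energies are given in electronic energy, unless something else is named; a barrier is counted from the reactant at its lowest located minimum. The calculation gives a 32.1 kcal/mol barrier in electronic energy above the reactant at its lowest located minimum at ωB97M-V/def2-TZVP//B3LYP-D3(BJ)/def2-SVP in the gas phase. The blind forecast of 35.0 kcal/mol for the barrier in electronic energy above the reactant at its lowest located minimum at ωB97M-V/def2-TZVP//B3LYP-D3(BJ)/def2-SVP in the gas phase came out 2.9 kcal/mol too high.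

What about the overall balance? The step comes with a reaction energy in electronic energy between the separate, relaxed molecules of the two sides at ωB97M-V/def2-TZVP//B3LYP-D3(BJ)/def2-SVP in the gas phase that comes to 15.7 kcal/mol.

Next, the two bonds that break. On the C7 side you start from a C7-S3 distance of 1.83 Å at the reactant end of the path and arrive at a C7-S3 distance of 2.37 Å at the transition state. The forecast of 2.50 Å for C7-S3 came out 0.13 Å too long, which counts as a hit. On the C8 side you have a C8-S3 distance of 1.84 Å at the reactant end of the path, then a C8-S3 distance of 2.07 Å at the transition state. The forecast of 2.40 Å for C8-S3 came out 0.33 Å too long.

How far have the bonds come? Bond orders are Wiberg bond orders in the IAO basis and charges are IAO charges, at B3LYP-D3(BJ)/def2-SVP. The optimised saddle point has C7-S3 with a bond order of 0.33 at the transition state and C8-S3 with a bond order of 0.52. C7-S3 has made 57% of its change in bond order, and C8-S3 has made 33% of its change in bond order. The two breaking bonds have made 45% of their change in bond order on average. In the carbon frame you find C7-C9 with a bond order of 1.39, C6-C8 with a bond order of 1.19 and C9-C6 with a bond order of 1.40.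

And the charges? S3 shows a charge of 1.92 e on S3 at the reactant end of the path, then a charge of 1.55 e on S3 at the transition state. For C7 you read a charge of -0.43 e on C7 at the reactant end of the path, then a charge of -0.29 e on C7 at the transition state.

What shape does the whole path take? The path runs in one stage. The blind forecast that the transition state would be central holds: this is a central transition state.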